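Let us put the two dipoles on the board, `[CH:5]#[N+:1][O-:7]` and `[O-:7][N+:1]#[C:5]Br`, each facing the same alkene, `[CH2:3]=[CH:8]COC`. The methoxymethyl group sits on C8, the internal alkene carbon, and C3 is the bare methylene end. C5 bonds to C8 and O7 bonds to C3, and a ring of five atoms closes. As drawn, C8-C3 drops to a single bond and C5-N1 goes from a triple to a double bond. The one change is the group on C5, hydrogen in one member and bromine in the other. That group stands directly on an atom that gains a bond.

The forecaster reasoned that bromine would pull two ways. Its inductive withdrawal should lower the empty orbital of the dipole and help the match with the alkene. The forecaster expected the size of bromine and its lone pairs to make the bending of the dipole costlier, and it thought the new bond at C5 would be harder to build next to the methoxymethyl arm. The forecaster judged that this extra cost would outweigh the electronic help. It concluded that the hydrogen member would have the lower barrier, and it guessed a number for the gap.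

For the energies, the level is ωB97M-V/def2-TZVP//B3LYP-D3(BJ)/def2-SVP in the gas phase and the energies are given in electronic energy, unless something else is named; a barrier is counted from the separated molecules. On the direction of the effect, the blind forecast that the hydrogen member would have the lower barrier does not hold: the barrier in electronic energy above the separated molecules at ωB97M-V/def2-TZVP//B3LYP-D3(BJ)/def2-SVP in the gas phase for the bromo member, 10.7 kcal/mol, is lower than that for the hydrogen member, 15.2 kcal/mol. As to its size, the blind forecast of 2.0 kcal/mol for the gap by which the hydrogen member would lie below the other, both barriers taken in electronic energy above the separated molecules at ωB97M-V/def2-TZVP//B3LYP-D3(BJ)/def2-SVP in the gas phase, came out 6.5 kcal/mol too large. Stepping from one member to the other, the barrier in electronic energy above the separated molecules at ωB97M-V/def2-TZVP//B3LYP-D3(BJ)/def2-SVP in the gas phase of the bromo member lies 4.5 kcal/mol below that of the hydrogen member.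

Now we turn to the two transition states, and for these bond orders are Wiberg bond orders in the IAO basis and charges are IAO charges, at B3LYP-D3(BJ)/def2-SVP. The transition state is early in both members. We begin at the atom that bears the change: the charge on C5 at the transition state of the bromo member, -0.12 e, is more positive than that at the transition state of the hydrogen member, -0.15 e. Then we ask how far C5-C8 and O7-C3 have come, and what sits on O7, C8 and C3. The two members are about the same in the mean share of their change in bond order that the two forming bonds have made, the charge on O7, the charge on C8 and the charge on C3, all at the transition state. How evenly do these two bonds change? The synchronicity at the transition state of the hydrogen member, 0.87, is smaller than that at the transition state of the bromo member, 0.93. And where does the step end? The reaction energy in electronic energy between the separate, relaxed molecules of the two sides at ωB97M-V/def2-TZVP//B3LYP-D3(BJ)/def2-SVP in the gas phase for the bromo member, -58.4 kcal/mol, is lower than that for the hydrogen member, -49.2 kcal/mol. We come back to the two barriers once more, and the barrier in electronic energy above the separated molecules at B3LYP-D3(BJ)/def2-SVP in the gas phase for the bromo member, 5.9 kcal/mol, is lower than that for the hydrogen member, 10.8 kcal/mol.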